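The question is which bonds change between the labelled atoms of this step, and what barrier the calculation gives for it. The reaction as drawn is `O=[N+]([O-])c1cccc([C:6]([CH:2]=[CH2:7])=[N+:4]=[N-:8])c1>>O=[N+]([O-])c1cccc([C:6]2=[CH:2][CH2:7][N:8]=[N:4]2)c1`. Three groups sit on C6: the diazo group, attached through N4; the vinyl group, attached through C2; and a benzene ring that bears a nitro group meta to C6. The step drawn here, read from left to right, is a 1,5-electrocyclisation of a vinyldiazo compound to a 3H-pyrazole.

C6 carries no hydrogen. The diazo group runs from C6 through N4 to N8, with a formal positive charge on N4 and a formal negative charge on N8. The vinyl group runs from C6 through C2 to C7: C2 bears one hydrogen, and C7 is a methylene end with two hydrogens. These two groups make up a chain of five atoms, C7, C2, C6, N4 and N8, and the end atoms of that chain, C7 and N8, share no bond in the reactant. The benzene ring and its nitro group stand outside this chain.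

The one bond that forms is C7-N8, which joins the two ends of the chain and closes a ring. No bond breaks in the step. C7-C2, double as drawn in the reactant, drops to a single bond. C2-C6, single as drawn in the reactant, rises to a double bond. C6-N4, double as drawn in the reactant, drops to a single bond. The product `O=[N+]([O-])c1cccc([C:6]2=[CH:2][CH2:7][N:8]=[N:4]2)c1` holds a five-membered ring. In it, C7 is a ring methylene bonded to N8, the formal charges on N4 and N8 are gone, and C6 keeps the benzene ring with its nitro group.

The geometries come from B3LYP-D3(BJ)/def2-SVP; the barriers, electronic energies in the gas phase, count from the reactant at its lowest located minimum. 24.2 kcal/mol at B3LYP/def2-SVP, 23.9 kcal/mol at B3LYP-D3(BJ)/def2-SVP: this step's barrier moves by -0.3 kcal/mol between the two. Of its class 54 steps are computed alike: for them that move has a median of -0.3 kcal/mol, and eight of ten lie between -0.7 kcal/mol and -0.1 kcal/mol: this step lies inside that span. A small median move, -0.3 kcal/mol: what counts on a next step of this class computed alike is the allowance, 0.4 kcal/mol around the barrier at B3LYP/def2-SVP with the median added: it held in eight of ten or more of these steps. On this step itself 24.2 kcal/mol with the median added gives 23.9 kcal/mol, 0.0 kcal/mol from the 23.9 kcal/mol at B3LYP-D3(BJ)/def2-SVP: within that allowance; without the median added the miss is 0.3 kcal/mol; this step is one of the 54 steps counted.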